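What did the forecaster have to go on? It had the two drawn structures, the reactant `C[C:3](=O)[CH:4](C)[C:1](C)=[CH2:2]` and the product `C[C:3](=O)[C:1]1(C)[CH2:2][CH:4]1C`, and the list of bonds that change. It had no geometry of the saddle point and no energy.

The drawings themselves say this much. In the reactant the acetyl carbon C3 is bonded to C4, and C4 is bonded to C1, which carries a methyl group and a double bond to the methylene carbon C2. In the product C3 is bonded to C1, and C1, C2 and C4 make a ring of three atoms. So C4-C3 breaks, C3-C1 forms, C4-C2 forms, and C1-C2 drops to a single bond. The four reacting atoms form a ring of four at the transition state.

How high would such a step come out? The forecaster reasoned that a four-centre array cannot keep good orbital overlap throughout, so it expected a barrier above that of ordinary pericyclic steps. It thought that the acetyl group and the two methyl groups would soften this somewhat. What should the geometry look like? The forecaster pictured the acetyl carbon bridging between C4 and C1, with C4-C3 expected to be stretched and C3-C1 expected to be a little longer than it. Where would the saddle point stand between the two sides? The forecaster argued that the bond changes would be of like size on both sides and that the product should be close in energy to the reactant, so it guessed a central transition state.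

What has to be known first is the geometry. The calculation gives C4-C2 at 2.17 Å and C3-C1 at 1.57 Å and C4-C3 at 1.61 Å at the transition state. Which of the two bonds to the acetyl carbon is which? On these: C4-C3 at the transition state, 1.61 Å, is longer than C3-C1, 1.57 Å.

Distances alone do not say how much of each change is made, and for that a definition is needed: the charges are IAO charges and the bond orders are of Wiberg's kind, in the IAO basis, at B3LYP-D3(BJ)/def2-SVP on the data set's geometries. By that count, C3-C1 has made 83% of its change in bond order at the transition state, and C4-C3 has made 18% of its change in bond order. For the ring closure, C4-C2 has made 43% of its change in bond order. The former double bond shows a bond order of 1.44 for C1-C2. What is the overall position? Here on average the three forming and breaking bonds stand at 48% of their change in bond order, and the calculation gives a synchronicity of 0.63 at the transition state.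

Now the energies, and with them the question of what they are and whose they are. The convention: energies are given in electronic energy at B3LYP-D3/TZVP in the gas phase, unless something else is named, and a barrier is counted from the reactant as the data set optimised it on its own. Bond orders and charges are ours, at B3LYP-D3(BJ)/def2-SVP on the geometries of the RGD1 data set; the energies are that set's own, at B3LYP-D3/TZVP; the set assigned the saddle point to this reaction with a trained classifier, and it reports no path followed from it at a DFT level. The calculation gives a barrier in electronic energy at B3LYP-D3/TZVP in the gas phase (above the reactant as the data set optimised it on its own) that comes to 83.7 kcal/mol. How do the two sides compare? It finds a 6.4 kcal/mol reaction energy in electronic energy at B3LYP-D3/TZVP in the gas phase (between the molecules of the two sides, each as the data set optimised it on its own). For the way back it gives a reverse barrier in electronic energy at B3LYP-D3/TZVP in the gas phase (above the product as the data set optimised it on its own) that comes to 77.2 kcal/mol.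

That leaves the items one by one. On the forming bond to the acetyl carbon: the blind forecast of 2.10 Å for C3-C1 at the transition state was 0.53 Å too long. On the breaking bond: the forecast of 2.00 Å for C4-C3 was 0.39 Å too long. On the position of the saddle point: the blind forecast that the transition state would be central holds: the saddle point is central. On the height: the blind forecast of 63.0 kcal/mol for the barrier in electronic energy at B3LYP-D3/TZVP in the gas phase (above the reactant as the data set optimised it on its own) was 20.7 kcal/mol too low.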